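How high is the barrier of this step, and which number do I quote for it?

Start with what the drawing puts on and next to the reacting atoms: `CC(=O)[N-:4][N+:9](C)=[CH2:8].C[C:6]#[C:7]CC#N>>CC(=O)[N:4]1[N:9](C)[CH2:8][C:7](CC#N)=[C:6]1C`. N4 carries the acetyl group and the formal negative charge. Its neighbour N9 carries a methyl group and the formal positive charge, and a double bond joins N9 to the methylene end C8. In the alkyne, C6 bears a methyl group and C7 bears the cyanomethyl group. Two bonds form, C8-C7 and N4-C6, while C8-N9 drops to a single bond and C6-C7 drops from a triple to a double bond. The product holds a five-membered ring.

As drawn, from left to right, this step is a 1,3-dipolar cycloaddition of an azomethine imine to an alkyne.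

Before any calculation, a forecaster looked at these structures. The forecaster expected the alkyne and the dipole both to pay for bending. It reasoned that the acetyl group would draw the charge of N4 into the carbonyl. It reasoned that this would make N4 a less eager nucleophile and raise the barrier. The forecaster judged the cyano group only weakly activating behind its methylene. The forecaster reasoned that the step would trade two pi bonds for two new single bonds, and it expected a clearly negative reaction energy. It expected the ring double bond to add some stabilisation, but it thought the lost delocalisation of the dipole would cost some.

Now to the calculation. The level is ωB97M-V/def2-TZVP//B3LYP-D3(BJ)/def2-SVP in the gas phase, the energies are given in electronic energy and a barrier is counted from the separated molecules, unless something else is named. Counted that way, the step has a 13.7 kcal/mol barrier above the separated molecules, in electronic energy at ωB97M-V/def2-TZVP//B3LYP-D3(BJ)/def2-SVP in the gas phase. The blind forecast of 19.0 kcal/mol for the barrier in electronic energy above the separated molecules at ωB97M-V/def2-TZVP//B3LYP-D3(BJ)/def2-SVP in the gas phase was 5.3 kcal/mol too high.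

That is one number for the saddle point, and the same saddle point carries others. The next kind of energy brings a 15.0 kcal/mol barrier above the separated molecules, in electronic energy with zero-point energy at ωB97M-V/def2-TZVP//B3LYP-D3(BJ)/def2-SVP in the gas phase. Enthalpy is the next stop, with a 14.4 kcal/mol barrier above the separated molecules, in enthalpy at ωB97M-V/def2-TZVP//B3LYP-D3(BJ)/def2-SVP in the gas phase. Free energy comes next, with a 29.5 kcal/mol barrier above the separated molecules, in free energy (harmonic, 1 atm) at ωB97M-V/def2-TZVP//B3LYP-D3(BJ)/def2-SVP in the gas phase. The treatment of the low modes is a further choice, and it brings a 29.3 kcal/mol barrier above the separated molecules, in free energy (low modes after Grimme, 1 atm) at ωB97M-V/def2-TZVP//B3LYP-D3(BJ)/def2-SVP in the gas phase.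

One choice remains, the standard state. For dissolved species, the standard state of a free energy is the fixed reference concentration at which every species is counted. With that reference, the harmonic count comes to a 27.6 kcal/mol barrier above the separated molecules, in free energy (harmonic, 1 M) at ωB97M-V/def2-TZVP//B3LYP-D3(BJ)/def2-SVP in the gas phase. The count with the low modes comes to a 27.4 kcal/mol barrier above the separated molecules, in free energy (low modes after Grimme, 1 M) at ωB97M-V/def2-TZVP//B3LYP-D3(BJ)/def2-SVP in the gas phase.

Now keep the geometries and change the method. Side by side, the barrier in electronic energy above the separated molecules in the gas phase, always with the saddle point and the minima on both sides as optimised at B3LYP-D3(BJ)/def2-SVP, comes to 8.1 kcal/mol at B3LYP-D3(BJ)/def2-SVP, 14.5 kcal/mol at M06-2X/def2-TZVP, 14.5 kcal/mol at ωB97X-D/def2-TZVP and 13.7 kcal/mol at ωB97M-V/def2-TZVP. Set against B3LYP-D3(BJ)/def2-SVP, M06-2X/def2-TZVP//B3LYP-D3(BJ)/def2-SVP raises the barrier, counted from the separated molecules, by 6.4 kcal/mol; both barriers are in electronic energy in the gas phase. Set against B3LYP-D3(BJ)/def2-SVP, ωB97X-D/def2-TZVP//B3LYP-D3(BJ)/def2-SVP raises the barrier, counted from the separated molecules, by 6.4 kcal/mol; both barriers are in electronic energy in the gas phase.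

And where does the step lead? The step has a reaction energy of -52.8 kcal/mol between the minima at the two ends of the path, in electronic energy at B3LYP-D3(BJ)/def2-SVP in the gas phase. It has a reaction energy of -54.5 kcal/mol between the minima at the two ends of the path, in electronic energy at ωB97M-V/def2-TZVP//B3LYP-D3(BJ)/def2-SVP in the gas phase. It also has a reaction energy of -64.6 kcal/mol between the separate, relaxed molecules of the two sides, in electronic energy at ωB97M-V/def2-TZVP//B3LYP-D3(BJ)/def2-SVP in the gas phase. The blind forecast of -50.0 kcal/mol for the reaction energy in electronic energy between the separate, relaxed molecules of the two sides at ωB97M-V/def2-TZVP//B3LYP-D3(BJ)/def2-SVP in the gas phase was 14.6 kcal/mol too high.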